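Which bonds change in this step? Here it is: `CCCC(=O)NC1=CC(=O)c2ccc([CH:4]=[O:1])nc2C1=O.[RuH:5]<-1<-2<-3<-4<-5<-6(<-[c]7([cH]1[c]5(C)[cH]4[c]2([cH]73)C)C)[N](S(=O)(=O)c1ccc(C)cc1)CC[NH2:3]6>>CCCC(=O)NC1=CC(=O)c2ccc([CH2:4][OH:1])nc2C1=O.[Ru:5]<-1<-2<-3<-4<-56(<-[cH]7[c]1(C)[cH]2[c]3([cH]5[c]74C)C)[NH:3]CC[N]6S(=O)(c1ccc(C)cc1)=O`. As the drawing has it, C4-H5 and O1-H3 form while Ru5-H5 and N3-H3 break. Behind the energies and coordinates stands the neural network potential OrbMol v2. Now read the drawing with me. What sits on the metal? In the starting complex Ru5 holds mesitylene and a tosylated ethylenediamine. You also find the moving hydrogens there: H5 is bonded to Ru5 as a hydride, and H3 is bonded to N3, the amine nitrogen of that diamine, which is itself bonded to Ru5. Arrows in the drawing mark atoms through which ligands lend electrons to the metal, and arrows from neighbouring carbons stand together for one side-on hold. The other partner is an aldehyde: C4 carries O1 and one hydrogen, and it is bonded to a pyridine ring fused to a quinone ring, which bears a butanoyl amide group. What happens to that aldehyde? The step is the reduction of a carbonyl group by a ruthenium hydride and the amine bound beside it. The products are the primary alcohol and the ruthenium amido complex.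

The drawing leaves questions for you. Do the partners part at either end? At the start and at the end the two drawn molecules lie together as a single complex. How do they sit against each other? The aromatic ring on C4 faces the ring ligand of Ru5, and the opposite arrangement was not computed. Do the hydrogens travel in step? Let the shape answer. What of the geometry in the first minimum and in the second minimum? No bond lengths are given for the start and the end, as too few were checked.

Start with the path of the hydride. Ru5-H5 measures 1.73 Å at the transition state, and C4-H5 comes to 1.46 Å in the transition state. Now take the path of the proton. At the saddle point N3-H3 measures 1.04 Å, and at the transition state O1-H3 measures 1.71 Å. How do these paths look as lines of atoms? At the saddle point the angle Ru5-H5-C4 comes to 152°, and at the saddle point the angle N3-H3-O1 comes to 156°. What of the bonds that stay? At the transition state O1-C4 reads 1.26 Å, and Ru5-N3 is 2.14 Å in the transition structure. Which hydrogen leads, then? At this saddle point the hydride is the atom on the move, and the proton is still on nitrogen. Does the path pause on the way? A stop on the way, at an ion pair in which only the hydride has moved, is not ruled out by this method, and it would mean a second saddle point.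

Now for the energies. OrbMol v2 approximates ωB97M-V/def2-TZVPD, and a small network taught at this level on like steps corrected its electronic energies. What about the moving hydrogen? Zero-point energy is missing from the electronic energies, and a hydrogen moves in this step. Gas-phase electronic energy is meant, measured from the starting form. The path crosses a saddle point 6.2 kcal/mol above the start. One arrangement and conformer of the partners was followed, and a lower one is not ruled out. And where does it finish? Counted from the start, the final form is 6.1 kcal/mol lower, with a return barrier of 12.3 kcal/mol. This is one step of the cycle, from a complex treated as formed.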